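Let's start with what you can read off the drawing, the groups on and next to the reacting atoms, in this reaction: `[H]/N=[C:3](\N)[N:7](C)N.[CH4:6]>>[H]/N=[C:3](\N)[CH3:6].C[NH:7]N`. A carbon-carbon bond forms, a hydrogen-nitrogen bond forms, a carbon-hydrogen bond breaks and a carbon-nitrogen bond breaks: this step and the other members of its class, steps that start from two molecules, taken from a public data set and computed anew, share this pattern of bonds. Membership goes by the changing bonds and by which of them share an atom, not by what else the molecules bear; the largest member has 10 non-hydrogen atoms. What do you have on the left? One molecule is built round C3, a carbon with three nitrogens on it: a double bond to an imine nitrogen that bears one hydrogen, a single bond to an amino group, and a single bond to N7. N7, the other reacting atom of this molecule, carries a methyl group and an amino group beside its bond to C3, so it has no hydrogen of its own. The partner is methane: C6 with four hydrogens, one of them named H6. Which bonds change? The N7-C3 bond breaks and the H6-C6 bond breaks. The C6-C3 bond forms and the N7-H6 bond forms. At the saddle point, C3, N7, H6 and C6 make up a ring of four atoms. And what is new on the right? C3 now bears C6 as a methyl group, in acetamidine; N7 now bears the former H6, in methylhydrazine. On geometries from B3LYP-D3(BJ)/def2-SVP throughout: electronic energies in the gas phase, with barriers from the separated molecules. At M06-2X/def2-TZVP this step's barrier is 81.2 kcal/mol, at ωB97M-V/def2-TZVP 80.5 kcal/mol: a move by -0.7 kcal/mol. Over 130 steps of the class, computed alike, that change has a median of 0.0 kcal/mol; its middle eight tenths run from -0.9 kcal/mol to +0.5 kcal/mol: this step lies inside that span. A small median move, 0.0 kcal/mol: the allowance is what to mind; take the barrier at M06-2X/def2-TZVP of a next step computed alike and add the median of its class; the barrier at ωB97M-V/def2-TZVP should lie within 0.9 kcal/mol of that: of the steps counted, eight of ten or more bear that out. Left as it stands, this step's 81.2 kcal/mol at M06-2X/def2-TZVP lies 0.7 kcal/mol from its barrier at ωB97M-V/def2-TZVP; the sum with the median, 81.2 kcal/mol, is 0.7 kcal/mol off, within the allowance. This step is itself among the 130 steps counted.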